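What could the forecaster see? The drawn structures, the bonds that change, the level and the medium. The numbers of the calculation stayed hidden from it. The step in front of it was `COc1cc[c:2]([C:9](=[O:1])[N-:5][Br:4])cc1>>COc1cc[c:2]([N:5]=[C:9]=[O:1])cc1.[Br-:4]`.

The step drawn here, read from left to right, is a Hofmann rearrangement of an N-haloamide anion to an isocyanate and a halide ion.

What do the structures themselves say? On the left, the carbonyl carbon C9 is bonded to the ring carbon C2, to the oxygen O1 and to the anionic nitrogen N5, and N5 is bonded to the bromine Br4. A methoxy group stands para to C2 on the ring. On the right, C2 is bonded to N5, N5 is bonded to C9, and Br4 stands alone as bromide. So C2-N5 forms, while C2-C9 and N5-Br4 break.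

How high should the barrier be? The forecaster reasoned that the migrating carbon C2 would acquire partial positive character during the shift. It expected the methoxy group in conjugation with C2 to stabilise that character. It concluded that this ring should migrate readily. It assumed that the anionic nitrogen already held the charge that bromide would carry. The forecaster thought that the surrounding medium would stabilise the charge developing on the departing bromide. From these thoughts it inferred one figure for the barrier.

What should the changing bonds look like at the top of the climb? The forecaster reasoned that N5-Br4 would have to lengthen appreciably before bromide could accept the charge. It pictured C2-N5 as only partly formed at that point. The forecaster guessed one length for each of these two bonds. It judged that neither change would be near completion, and it concluded that the transition state would be central.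

With those expectations laid out, the calculation can speak. What follows is free energy (low modes after Grimme, 1 atm) at PBE0-D3(BJ)/def2-TZVP on geometries from B3LYP-D3(BJ)/ma-def2-SVP (with p functions on hydrogen) in a conductor-like polarizable continuum model of water wherever nothing else is named, with each barrier counted from the minimum at the reactant end of the path; the geometries were optimised in that medium too.

How high is the climb? The calculation gives a 13.4 kcal/mol barrier in free energy (low modes after Grimme, 1 atm) above the minimum at the reactant end of the path at PBE0-D3(BJ)/def2-TZVP//B3LYP-D3(BJ)/ma-def2-SVP (with p functions on hydrogen) in a conductor-like polarizable continuum model of water. The blind forecast of 17.0 kcal/mol for the barrier in free energy (low modes after Grimme, 1 atm) above the minimum at the reactant end of the path at PBE0-D3(BJ)/def2-TZVP//B3LYP-D3(BJ)/ma-def2-SVP (with p functions on hydrogen) in a conductor-like polarizable continuum model of water lies 3.6 kcal/mol over the calculated value. The overall balance of the step is a reaction energy in free energy (low modes after Grimme, 1 atm) between the minima at the two ends of the path at PBE0-D3(BJ)/def2-TZVP//B3LYP-D3(BJ)/ma-def2-SVP (with p functions on hydrogen) in a conductor-like polarizable continuum model of water that comes to -41.3 kcal/mol.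

What kind of path joins the two ends? The path runs in one stage, and the transition state has a single imaginary frequency of 402i cm-1. Of the stretching of the three forming and breaking bonds in the imaginary mode, C2-N5 makes up 52%, and of the stretching of the three forming and breaking bonds in the imaginary mode, N5-Br4 makes up 45%. Of the stretching of the three forming and breaking bonds in the imaginary mode, C2-C9 makes up 3%.

What has happened to the nitrogen-bromine bond by then? The computed structures have an N5-Br4 distance of 1.94 Å at the reactant end of the path, then an N5-Br4 distance of 2.55 Å at the transition state. The forecast of 2.45 Å for N5-Br4 is 0.10 Å shorter than the calculated value and counts as a hit.

And the bond that the ring carbon makes to nitrogen? The optimised saddle structure has a C2-N5 distance of 1.95 Å. The forecast of 2.10 Å for C2-N5 is 0.15 Å longer than the calculated value and counts as a hit. The isocyanate has a C2-N5 distance of 1.39 Å at the product end of the path.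

What of the remaining bond, the one from the ring to the carbonyl carbon? Here the path offers a C2-C9 distance of 1.52 Å at the reactant end of the path, then a C2-C9 distance of 1.58 Å at the transition state.

Where do the charges stand on the two atoms of the breaking bond? Charges are IAO charges and bond orders are Wiberg bond orders in the IAO basis, at B3LYP-D3(BJ)/ma-def2-SVP (with p functions on hydrogen). Bromine carries a charge of -0.07 e on Br4 at the reactant end of the path, then a charge of -0.70 e on Br4 at the transition state. Nitrogen carries a charge of -0.59 e on N5 at the reactant end of the path, then a charge of -0.37 e on N5 at the transition state.

How far has each bond come at the top of the climb? The bond orders there are a C2-N5 bond order of 0.34, a C2-C9 bond order of 0.72 and an N5-Br4 bond order of 0.33. N5-Br4 has covered 65% of the way to its product bond order, and C2-N5 has covered 32% of the way to its product bond order. C2-C9 has covered 25% of the way to its product bond order. N5-Br4 is further along than C2-N5 at the transition state, and at the transition state, C2-C9 is less advanced than N5-Br4. The three forming and breaking bonds have made 40% of their change in bond order on average at the transition state. The blind forecast that the transition state would be central holds: the saddle point is central.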